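`C[Si](C)(C)C/[N:2]=[CH:7]/[CH:1]=[N+:8]=[N-:4]`

This case is best read from the drawn structures, and the discussion stays with one calculated path on one substrate. In the reactant, N2 carries a trimethylsilylmethyl group and is double-bonded to C7. C7 bears one hydrogen and is joined by a single bond to C1, which bears one hydrogen as well. C1 is double-bonded to N8, the formally positive middle atom of the diazo unit, and N8 is double-bonded to N4, the formally negative terminal atom. The silicon-bearing group therefore sits directly on one of the two atoms that must meet, while N4 carries no substituent at all. Between them in the chain stand C7, C1 and N8. The reaction as drawn is `C[Si](C)(C)C/[N:2]=[CH:7]/[CH:1]=[N+:8]=[N-:4]>>C[Si](C)(C)C[n:2]1[cH:7][cH:1][n:8][n:4]1`.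

As drawn, from left to right, this step is a ring closure of an alpha-diazoimine to a 1,2,3-triazole.

The product holds a five-membered ring of three nitrogens and two carbons, and the trimethylsilylmethyl group stays on a ring nitrogen. N2-N4 is the one bond drawn as new, and no bond is drawn as broken. In what follows, the bond orders are of Wiberg's kind, in the IAO basis and the charges are IAO charges. With the ring written in alternating bonds, N2-C7 and C1-N8 drop to single bonds and C7-C1 rises to a double bond. What the drawings leave open is how the energy runs along the path and where on it the transition state stands. As a convention for this discussion, unless something else is named, an energy here is an electronic energy at B3LYP-D3(BJ)/def2-SVP in the gas phase, and a barrier is counted from the minimum at the reactant end of the path.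

How far apart do N2 and N4 stand at the opening point followed here? 2% into the stretch of the path in which the bonds change, the electronic energy at B3LYP-D3(BJ)/def2-SVP in the gas phase stands at 5.7 kcal/mol above the minimum at the reactant end of the path; N2-N4 is 2.63 Å long (bond order 0.14).

How high is the climb? The computed profile has a barrier of 7.3 kcal/mol in electronic energy above the minimum at the reactant end of the path at B3LYP-D3(BJ)/def2-SVP in the gas phase, beside a barrier of 9.2 kcal/mol in electronic energy above the minimum at the reactant end of the path at ωB97M-V/def2-TZVP//B3LYP-D3(BJ)/def2-SVP in the gas phase.

Where does the transition state lie? The transition state comes at 31% of the stretch of the path in which the bonds change. How far has the bond change come there? Judged by how far the bond change has come at the transition state, 20% (under 40% early, over 60% late), the transition state is early; the per cent of the stretch says where it lies on the way, which is another measure. The path has a single stage.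

Where along the stretch is the midpoint of the change in N2-N4? N2-N4 is half changed at 63% of the stretch of the path in which the bonds change.

What is the state of N2-N4 at the next point to look at? 96% into the stretch of the path in which the bonds change, the electronic energy at B3LYP-D3(BJ)/def2-SVP in the gas phase stands at 14.1 kcal/mol below the minimum at the reactant end of the path; N2-N4 is 1.46 Å long (bond order 1.14).

At 96% of that stretch the path is not yet at its end: the energy there lies 9.3 kcal/mol above the minimum at the product end of the path. For the whole step, the calculation gives a reaction energy in electronic energy between the minima at the two ends of the path at B3LYP-D3(BJ)/def2-SVP in the gas phase that comes to -23.4 kcal/mol.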